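`C[Si](C)(C)C[C:9](=O)[O:7]/[CH:6]=[CH:5]\[CH:1]=[N:2]\C>>C[Si](C)(C)C[C:9](=O)[N:2](C)/[CH:1]=[CH:5]\[CH:6]=[O:7]`

`C/[N:2]=[CH:1]/[CH:5]=[CH:6]\[O:7][C:9](=O)c1ccoc1>>C[N:2](/[CH:1]=[CH:5]\[CH:6]=[O:7])[C:9](=O)c1ccoc1`

One class holds both reactions shown: taken from left to right as drawn, either one is a 1,5-shift of an acyl group from oxygen to nitrogen.

The single change between the two structures is the group on C9: the (trimethylsilyl)methyl member has a methylene carbon there, bearing a trimethylsilyl group, and the 3-furyl member has a furan ring, bonded through a ring carbon with one ring carbon between it and the ring oxygen. The left-hand side of each reaction is an ester: C9 carries its carbonyl oxygen and is bonded to O7, and O7 heads an open chain of C6, C5, C1 and N2, with N2 an imine nitrogen carrying a methyl group. The right-hand side is an amide, with C9 on N2, and the other end of the chain is an aldehyde, with C6 as its carbon and O7 as its oxygen. In both reactions N2-C9 forms and O7-C9 breaks. Along the chain, C1-C5 rises to a double bond, C6-O7 rises to a double bond, N2-C1 drops to a single bond, and C5-C6 drops to a single bond. The changed group stands directly on C9 on both sides, on an atom whose bonds change. The silicon of the (trimethylsilyl)methyl member stands two bonds from C9, and the ring oxygen of the 3-furyl member three bonds from it.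

Lower means more negative or less positive, and a lower member is named only where the two differ by more than 1.0 kcal/mol; right-hand side less left-hand side, taken between the reactant and the product, each at its lowest located minimum: that is either member's reaction energy; the four reaction energies are electronic energies, computed at B3LYP-D3(BJ)/def2-SVP; the same structures, those optimised in the gas phase, are used in both media.

For the reaction energy in the gas phase the calculation returns -6.1 kcal/mol for the (trimethylsilyl)methyl member and -8.0 kcal/mol for the 3-furyl member; the 3-furyl member's reaction energy is the lower of the two, by 1.9 kcal/mol.

In a conductor-like polarizable continuum model of acetonitrile the (trimethylsilyl)methyl member shows a reaction energy of -9.7 kcal/mol, the 3-furyl member one of -9.9 kcal/mol; the two differ by 0.2 kcal/mol: too close to call.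

The 3-furyl member's reaction energy less the (trimethylsilyl)methyl member's equals the energy of an exchange on paper, in which the 3-furyl member's reaction runs forwards and the (trimethylsilyl)methyl member's backwards.

As the medium changes, the (trimethylsilyl)methyl member's reaction energy shifts by -3.6 kcal/mol, the 3-furyl member's by -1.9 kcal/mol: the difference goes from -1.9 kcal/mol to -0.2 kcal/mol, a change of 1.7 kcal/mol.

In this class, where 169 pairs of 148 reactions are counted, signs aside, the median is 2.0 kcal/mol for a reaction energy's shift and 1.1 kcal/mol for a difference's change, and 2.2 kcal/mol bounds the change in eight pairs out of ten; a lower member is named in the gas phase in 108 pairs; in the conductor-like model of acetonitrile that member stays lower in 82, gives way in 2, and the call is too close in 24; this pair was itself counted for the class.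

On a further pair from this class, the difference in the conductor-like model of acetonitrile can be put equal to the one in the gas phase, a rule that is off by 2.2 kcal/mol or less eight times out of ten; the lower member stays the lower in 82 of 108 pairs that can be ranked; single reaction energies are shifted more, but less than twice as much: 2.0 kcal/mol against 1.1 kcal/mol in the median; the accuracy of the continuum model is not what these counts test.

This pair's own difference changes by 1.7 kcal/mol between the two settings, within the rule's 2.2 kcal/mol; the 3-furyl member lies lower in the gas phase, while in the conductor-like model of acetonitrile no lower member can be named.

How often such an estimate holds was counted on some computed cases of the class; for further cases it may hold less often.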